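Student: My notes quote several different barriers for this one cycloaddition. What does each of them stand for?

Tutor: Let us begin with the structures. The diene `[CH2:1]=[CH:6]/[CH:3]=[CH:5]/F` carries a fluorine on C5, one of its two ends, while the other end, C1, is a plain methylene carbon. The partner `O=C1[CH:9]=[CH:4]C(=O)C(Br)=C1` is a six-membered ring with two carbonyl groups and two double bonds. One of these double bonds bears the bromine. The other is C9-C4, with a hydrogen on each carbon and a carbonyl group next to each; this is the one that reacts. C1-C9 forms and C5-C4 forms. C6-C3 rises to a double bond. C1-C6 drops to a single bond, C3-C5 drops to a single bond, and C9-C4 drops to a single bond. At the transition state the reacting atoms make a ring of six, and its shape is endo.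

How high is that saddle point, and above what? A convention comes before any number: unless something else is named, an energy here is an electronic energy at ωB97M-V/def2-TZVP on geometries from B3LYP-D3(BJ)/def2-SVP in the gas phase, and a barrier is counted from the separated molecules. On that footing the climb comes out as a 13.2 kcal/mol barrier in electronic energy above the separated molecules at ωB97M-V/def2-TZVP//B3LYP-D3(BJ)/def2-SVP in the gas phase.

From where else can we count? The two partners form a complex on their way to the saddle point, and with that as the starting point the calculation finds a 15.6 kcal/mol barrier in electronic energy above the complex of the two partners at ωB97M-V/def2-TZVP//B3LYP-D3(BJ)/def2-SVP in the gas phase. At the level of the geometries themselves, counted from the complex of the two partners the barrier in electronic energy at B3LYP-D3(BJ)/def2-SVP in the gas phase is 5.6 kcal/mol higher than counted from the separated molecules. The depth of the complex is no sharp number here: in a double-zeta basis close partners borrow each other's basis functions, and that lowers both the complex and the transition state by a few kcal/mol against the separated molecules.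

What do other levels make of the same geometries? Side by side, the barrier in electronic energy above the separated molecules in the gas phase, always with the saddle point and the minima on both sides as optimised at B3LYP-D3(BJ)/def2-SVP, comes to 6.2 kcal/mol at B3LYP-D3(BJ)/def2-SVP, 10.4 kcal/mol at ωB97X-D/def2-SVP, 14.7 kcal/mol at ωB97X-D/def2-TZVP and 13.2 kcal/mol at ωB97M-V/def2-TZVP. Against the geometry's own level the shifts can be given one at a time: in electronic energy in the gas phase, the change from B3LYP-D3(BJ)/def2-SVP to ωB97X-D/def2-SVP//B3LYP-D3(BJ)/def2-SVP raises the barrier, counted from the separated molecules, by 4.2 kcal/mol. For the second of them, in electronic energy in the gas phase, the change from B3LYP-D3(BJ)/def2-SVP to ωB97X-D/def2-TZVP//B3LYP-D3(BJ)/def2-SVP raises the barrier, counted from the separated molecules, by 8.5 kcal/mol.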